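`Clc1ccc([N:4]=[N+:8]=[N-:9])cc1.C[C:1]#[C:6]C1OCCO1`

Notes to self on what "the barrier" means for one saddle point. On the azide, N4 carries the aryl ring, a benzene ring with chlorine para to the azide group; N8 is the middle nitrogen and N9 the terminal one. On the alkyne, C1 carries a methyl group and C6 carries the acetal carbon of a dioxolane ring. That ring has five members, two of them oxygen. The step as drawn: `Clc1ccc([N:4]=[N+:8]=[N-:9])cc1.C[C:1]#[C:6]C1OCCO1>>C[c:1]1[n:4](-c2ccc(Cl)cc2)[n:8][n:9][c:6]1C1OCCO1`.

The step drawn here, read from left to right, is a 1,3-dipolar cycloaddition of an azide to an alkyne.

Two bonds form, N4-C1 and N9-C6. At the transition state, N4, N8, N9, C6 and C1 make a ring of five atoms. In the product the methyl-bearing carbon sits next to the aryl-bearing nitrogen.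

How high is this step's barrier? Does the number stay put when the kind of energy changes? And when the level changes on the same structures?

The setting, unless another is named: electronic energy, ωB97M-V/def2-TZVP//B3LYP-D3(BJ)/def2-SVP, the gas phase, with a barrier measured from the complex of the two partners. Starting from the bare electronic energy, the calculation finds a barrier that comes to 26.8 kcal/mol above the complex of the two partners, in electronic energy at ωB97M-V/def2-TZVP//B3LYP-D3(BJ)/def2-SVP in the gas phase.

Zero-point energy comes next, with a barrier that comes to 26.6 kcal/mol above the complex of the two partners, in electronic energy with zero-point energy at ωB97M-V/def2-TZVP//B3LYP-D3(BJ)/def2-SVP in the gas phase. As a shift, going from electronic energy to electronic energy with zero-point energy at B3LYP-D3(BJ)/def2-SVP in the gas phase moves the barrier, counted from the complex of the two partners, by 0.2 kcal/mol: the two values count as about the same. Enthalpy brings a barrier that comes to 25.7 kcal/mol above the complex of the two partners, in enthalpy at ωB97M-V/def2-TZVP//B3LYP-D3(BJ)/def2-SVP in the gas phase. Counted as a shift, going from electronic energy to enthalpy at B3LYP-D3(BJ)/def2-SVP in the gas phase lowers the barrier, counted from the complex of the two partners, by 1.1 kcal/mol.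

The next quantity is the thermodynamic cost of carrying the molecules from the starting minimum to the saddle point at a given temperature and standard state, thermal motion included.

The harmonic treatment has a barrier that comes to 27.8 kcal/mol above the complex of the two partners, in free energy (harmonic, 1 atm) at ωB97M-V/def2-TZVP//B3LYP-D3(BJ)/def2-SVP in the gas phase. Treating the low modes after Grimme gives a barrier that comes to 27.5 kcal/mol above the complex of the two partners, in free energy (low modes after Grimme, 1 atm) at ωB97M-V/def2-TZVP//B3LYP-D3(BJ)/def2-SVP in the gas phase. Put as a shift, going from electronic energy to free energy (low modes after Grimme, 1 atm) at B3LYP-D3(BJ)/def2-SVP in the gas phase moves the barrier, counted from the complex of the two partners, by 0.7 kcal/mol: the two values count as about the same. Now the standard state: the harmonic treatment has a barrier that comes to 27.8 kcal/mol above the complex of the two partners, in free energy (harmonic, 1 M) at ωB97M-V/def2-TZVP//B3LYP-D3(BJ)/def2-SVP in the gas phase. The Grimme treatment has a barrier that comes to 27.5 kcal/mol above the complex of the two partners, in free energy (low modes after Grimme, 1 M) at ωB97M-V/def2-TZVP//B3LYP-D3(BJ)/def2-SVP in the gas phase.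

Now keep the geometries and swap the level. Level after level on the same structures (the saddle point and the minima on both sides, from B3LYP-D3(BJ)/def2-SVP), the barrier in electronic energy above the complex of the two partners in the gas phase reads 23.8 kcal/mol at B3LYP-D3(BJ)/def2-SVP, 23.4 kcal/mol at PBE0-D3(BJ)/def2-TZVP, 27.6 kcal/mol at ωB97X-D/6-311+G(d,p), 28.5 kcal/mol at ωB97X-D/def2-TZVP and 26.8 kcal/mol at ωB97M-V/def2-TZVP. Taking the shifts one at a time, with B3LYP-D3(BJ)/def2-SVP as the reference, PBE0-D3(BJ)/def2-TZVP//B3LYP-D3(BJ)/def2-SVP moves the barrier, counted from the complex of the two partners, by no more than 0.4 kcal/mol, in electronic energy in the gas phase: the two values count as about the same. Next in line, with B3LYP-D3(BJ)/def2-SVP as the reference, ωB97X-D/6-311+G(d,p)//B3LYP-D3(BJ)/def2-SVP gives a barrier, counted from the complex of the two partners, that is 3.8 kcal/mol higher, in electronic energy in the gas phase. And for the remaining one, with B3LYP-D3(BJ)/def2-SVP as the reference, ωB97X-D/def2-TZVP//B3LYP-D3(BJ)/def2-SVP gives a barrier, counted from the complex of the two partners, that is 4.7 kcal/mol higher, in electronic energy in the gas phase.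

Now to where the step leads. The path has a reaction energy that comes to -62.4 kcal/mol between the minima at the two ends of the path, in electronic energy at B3LYP-D3(BJ)/def2-SVP in the gas phase. The step shows a reaction energy that comes to -66.3 kcal/mol between the minima at the two ends of the path, in electronic energy at ωB97M-V/def2-TZVP//B3LYP-D3(BJ)/def2-SVP in the gas phase.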